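Look at what sits on the reacting atoms. In `[CH:5]#[N+:4][CH2-:7]` the nitrogen N4 stands between two carbons: C5 carries one hydrogen, C7 carries two. In `CC(C)(C)[C:2]#[CH:9]` the alkyne has a tert-butyl group on C2, and C9 carries a hydrogen.

What can these two molecules do? Each carbon end of the one can reach either alkyne carbon of the other, and that gives you two ways to close a ring. Path 2 runs `[CH:5]#[N+:4][CH2-:7].CC(C)(C)[C:2]#[CH:9]>>CC(C)(C)[C:2]1=[CH:9][CH2:7][N:4]=[CH:5]1`: C5-C2 and C7-C9 form. Path 1 runs `[CH:5]#[N+:4][CH2-:7].CC(C)(C)[C:2]#[CH:9]>>CC(C)(C)[C:2]1=[CH:9][CH:5]=[N:4][CH2:7]1`: C5-C9 and C7-C2 form. Each product holds a ring of five atoms. In both rings N4 keeps C5 and C7, and C2 keeps C9, so you can read each ring as three atoms of the one molecule joined to two of the other.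

So what differs? Look at the neighbours of C2, the carbon with the tert-butyl group. In the product of path 2 it is bonded to C5, which has a double bond to N4. In the product of path 1 it is bonded to C7, the methylene carbon.

What would you guess from these drawings alone? The forecaster reasoned that C7 would be the electron-rich end of its molecule and would lead the bond formation. It thought that C5 would lag behind. The forecaster argued that in path 1 this leading bond would form right beside the tert-butyl group. It reasoned that in path 2 C7 would attach to the open terminal carbon C9. It thought that C9 would have the larger acceptor coefficient with an alkyl group on the other alkyne carbon. The forecaster reasoned that in path 2 the slower bond C5-C2 would bring a slim carbon to the substituted position. The forecaster thought that an alkyl group would polarize the alkyne only weakly. It expected that the tert-butyl group would make the gap clear rather than marginal. The forecaster expected that path 2 would have the lower barrier.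

Unless something else is named, barriers are counted from the separated molecules and given in electronic energy, in the gas phase, at ωB97M-V/def2-TZVP//B3LYP-D3(BJ)/def2-SVP. The blind forecast that path 2 would have the lower barrier holds: the barrier in electronic energy above the separated molecules at ωB97M-V/def2-TZVP//B3LYP-D3(BJ)/def2-SVP in the gas phase on path 1, 11.4 kcal/mol, is higher than that on path 2, 9.4 kcal/mol. As for the size of the gap, the blind forecast of 3.5 kcal/mol for the gap by which path 2 would lie below the other, both barriers taken in electronic energy above the separated molecules at ωB97M-V/def2-TZVP//B3LYP-D3(BJ)/def2-SVP in the gas phase, came out 1.5 kcal/mol too large, which counts as a hit.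

Now follow each path to its saddle point. By bond order is meant the Wiberg bond order in the IAO basis, at B3LYP-D3(BJ)/def2-SVP. Take path 2: C5-C2 at the transition state of path 2, 2.52 Å, is longer than C7-C9, 2.41 Å. Now path 1: C7-C2 at the transition state of path 1, 2.57 Å, is longer than C5-C9, 2.39 Å. At this saddle point, C5-C9 and C7-C2 are about equally far along at the transition state of path 1. The forecaster's guess that C7 would lead and C5 lag behind does not hold on this path.

Now set the two paths side by side. Path 2 is favoured over path 1, of the paths computed. Put the two barriers against each other, and the barrier in electronic energy above the separated molecules at ωB97M-V/def2-TZVP//B3LYP-D3(BJ)/def2-SVP in the gas phase of path 2 lies 2.0 kcal/mol below that of path 1.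

What sets the two saddle points apart? Begin with the new bonds: how far have they come? The mean share of their change in bond order that the two forming bonds have made at the transition state of path 1, 20%, and that at the transition state of path 2, 20%, are about the same. Where do the saddle points stand along their paths? The transition state is early in both paths. And how evenly do the two bonds form? The synchronicity at the transition state of path 1, 0.99, is larger than that at the transition state of path 2, 0.92.

What about the products? The reaction energy in electronic energy between the separate, relaxed molecules of the two sides at ωB97M-V/def2-TZVP//B3LYP-D3(BJ)/def2-SVP in the gas phase on path 1, -94.8 kcal/mol, and that on path 2, -94.7 kcal/mol, are about the same.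

Finally, take the two barriers once more: the barrier in electronic energy above the separated molecules at B3LYP-D3(BJ)/def2-SVP in the gas phase on path 1, 8.9 kcal/mol, is higher than that on path 2, 7.2 kcal/mol.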